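`[CH:3]#[N+:8][CH2-:2].COC(=O)O[CH:1]=[C:4](C)C`

Two new bonds have to be made, C3-C1 and C2-C4, and the drawing shows none that breaks: `[CH:3]#[N+:8][CH2-:2].COC(=O)O[CH:1]=[C:4](C)C>>COC(=O)O[C@@H:1]1[CH:3]=[N:8][CH2:2][C:4]1(C)C`. Read the left side atom by atom. In the first molecule, C3 carries one hydrogen and is triply bonded to N8, which bears the positive charge. N8 is joined to C2, a methylene end that bears the negative charge. In the second molecule, C1 and C4 are the two carbons of the double bond. C1 carries one hydrogen and the oxygen of the methyl carbonate group, and C4 carries two methyl groups. On the right, C3 is bonded to C1 and C2 is bonded to C4, and C1-C4 drops to a single bond. C3 is now doubly bonded to N8, and the formal charges are gone. The carbonate group and the two methyl groups keep their places on C1 and C4. The product holds a ring of five atoms. In that ring, C1 and C4 are neighbours, and C2 lies between N8 and C4.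

The step drawn here, read from left to right, is a 1,3-dipolar cycloaddition of a nitrile ylide to an alkene.

Two matters stay open from the drawing: the place of the transition state on the path, and the order in which the new bonds form. For the numbers, energies are given in electronic energy at B3LYP-D3(BJ)/def2-SVP in the gas phase and a barrier is counted from the complex of the two partners, unless something else is named. Also, the bond orders are of Wiberg's kind, in the IAO basis.

Take the atom pairs that have to be joined, C3 with C1 and C2 with C4: the point at 4% of the stretch of the path in which the bonds change has an electronic energy at B3LYP-D3(BJ)/def2-SVP in the gas phase of 9.6 kcal/mol above the complex of the two partners, with 2.66 Å for C3-C1 (bond order 0.07), 2.75 Å for C2-C4 (0.05).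

Where on the path does the transition state lie? The transition state comes at 33% of the stretch of the path in which the bonds change. The climb to it is a barrier that comes to 15.2 kcal/mol in electronic energy above the complex of the two partners at B3LYP-D3(BJ)/def2-SVP in the gas phase. Beside it stands a barrier that comes to 16.5 kcal/mol in electronic energy above the complex of the two partners at ωB97M-V/def2-TZVP//B3LYP-D3(BJ)/def2-SVP in the gas phase.

Is that transition state early or late, going by the bond orders of C3-C1 and C2-C4? Early or late is judged here by the bond orders: on average the two forming bonds have come 26% of their way at the transition state (early under 40%, late over 60%), which makes it early; the place on the way, in per cent of the stretch, is a second measure. And which of the two has come further at the transition state? At the transition state, C3-C1 and C2-C4 are about equally far along.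

Do the two bonds change one after the other, or in the same motion? Along the path C2-C4 and C3-C1 change together. The path has a single stage. At what point of the stretch is each of them half changed? C3-C1 is half changed at 50% of the stretch of the path in which the bonds change, and C2-C4 is half changed at 49% of that stretch.

Once more the atoms to watch are C3 and C1, and C2 and C4: the point at 52% of the stretch of the path in which the bonds change has an electronic energy at B3LYP-D3(BJ)/def2-SVP in the gas phase of 8.7 kcal/mol above the complex of the two partners, with 2.18 Å for C3-C1 (bond order 0.52), 2.23 Å for C2-C4 (0.52).

From the point at 52% of that stretch the energy has 68.0 kcal/mol yet to fall to the minimum at the product end of the path. The calculation gives a reaction energy of -59.3 kcal/mol in electronic energy between the minima at the two ends of the path at B3LYP-D3(BJ)/def2-SVP in the gas phase. B3LYP-D3(BJ)/def2-SVP puts this step's reaction energy too high: on the same geometries ωB97M-V/def2-TZVP gives -68.6 kcal/mol.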